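`COCc1ccccc1-[n:6]1[n:3][n:9][c:7](C)[n:5]1>>COCc1ccccc1[N-:6][N+:5]#[C:7]C.[N:3]#[N:9]`

`C[c:7]1[n:9][n:3][n:6](-c2ccccc2[N+](=O)[O-])[n:5]1>>C[C:7]#[N+:5][N-:6]c1ccccc1[N+](=O)[O-].[N:9]#[N:3]`

The pair shown is made of two reactions of a single class: from left to right as drawn, a loss of dinitrogen from a 2-substituted tetrazole to a nitrile imine each time.

The single change between the two structures is one substituent on the benzene ring: the methoxymethyl member carries a methoxymethyl group at the position where the nitro member carries a nitro group. The first is joined to the ring through its methylene carbon, the second through its nitrogen. Each left-hand side is one molecule, a five-membered ring with N6, N3, N9, C7 and N5 in that order around it, a methyl group on C7 and the substituted benzene ring on N6. Each right-hand side is two molecules. One is dinitrogen, made of N3 and N9. The other is the nitrile imine, an open chain that runs from the methyl group through C7 and N5 to N6 and ends in the benzene ring, with a formal positive charge on N5 and a formal negative charge on N6. In both members C7-N9 and N6-N3 are gone, and the five-membered ring with them. No bond on the right-hand side joins two atoms that are unbonded on the left-hand side. C7-N5 and N3-N9, ring bonds on the left-hand side, are drawn as triple bonds on the right-hand side. On both sides the changed group stands on the benzene carbon next to the one bonded to N6. It therefore sits further off: on no atom whose bonds change, and on no neighbour of one.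

One definition serves both members: right-hand side less left-hand side, taken between the separate, relaxed molecules of the two sides; reaction energies are ranked with their signs, the more negative being the lower, and not ranked at 1.0 kcal/mol or less apart; structures are not part of the comparison: reactants and products are those optimised at B3LYP-D3(BJ)/def2-SVP for both levels; the reaction energies compared are electronic ones, for the gas phase.

Taken at B3LYP-D3(BJ)/def2-SVP, the reaction energy is 19.9 kcal/mol in the methoxymethyl member's case and 13.7 kcal/mol in the nitro member's: the nitro member is lower in reaction energy by 6.2 kcal/mol.

At ωB97M-V/def2-TZVP the methoxymethyl member shows a reaction energy of 21.1 kcal/mol, the nitro member one of 15.5 kcal/mol; the difference comes to 5.6 kcal/mol, and the lower value belongs to the nitro member.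

Run the nitro member's reaction forwards and the methoxymethyl member's backwards, on paper: the energy of that exchange is the nitro member's reaction energy less the methoxymethyl member's.

From B3LYP-D3(BJ)/def2-SVP to ωB97M-V/def2-TZVP, +1.2 kcal/mol is the shift of the methoxymethyl member's reaction energy and +1.8 kcal/mol that of the nitro member's; the difference reads -6.2 kcal/mol at B3LYP-D3(BJ)/def2-SVP and -5.6 kcal/mol at ωB97M-V/def2-TZVP and so changes by 0.6 kcal/mol.

Within the class (46 counted pairs from 46 reactions), one reaction energy shifts by 0.7 kcal/mol and a pair's difference by 0.6 kcal/mol (median sizes); in eight pairs out of ten the difference changes by 1.1 kcal/mol at most; 29 pairs can be ranked at B3LYP-D3(BJ)/def2-SVP, and at ωB97M-V/def2-TZVP the ranking is unchanged in 23, reversed in none and lost, as too close, in 6; this pair was itself counted.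

For one more pair from the class, estimate the difference at ωB97M-V/def2-TZVP by the one at B3LYP-D3(BJ)/def2-SVP; eight times out of ten the two lie within 1.1 kcal/mol; of the 29 ranked pairs the ranking survives in 23; single reaction energies are shifted more, but less than twice as much: 0.7 kcal/mol against 0.6 kcal/mol in the median; the 1.1 kcal/mol reflects how the differences scatter, not how accurate either level is.

This pair: a change of 0.6 kcal/mol in the difference, within the 1.1 kcal/mol that covers eight pairs in ten; the nitro member stays the lower member, at B3LYP-D3(BJ)/def2-SVP and at ωB97M-V/def2-TZVP.

How often such an estimate holds was counted on some computed cases of the class; for further cases it may hold less often.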